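Can you take me through this anion's reaction, from the structures to the energies?

Gladly, and we begin with what the drawing alone tells us: `FC(F)(F)c1ccc[c:6]([CH-:9][O:7][CH2:3][CH:1]=[CH2:8])c1>>FC(F)(F)c1ccc[c:6]([C@@H:9]([CH2:8][CH:1]=[CH2:3])[O-:7])c1`. On the left, C9 carries the formal negative charge. It bears one hydrogen and has two further neighbours: C6, a carbon of a benzene ring, and O7. The ring also holds a trifluoromethyl group, meta to C6. O7 is joined to C3, a methylene carbon, and C3 is joined to C1, which in turn holds a double bond to the terminal methylene carbon C8. On the right, the formal negative charge stands on O7, and C9 bears C6, O7 and C8, with its hydrogen still in place.

As drawn, from left to right, this step is a [2,3]-Wittig rearrangement.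

Compare the two sides atom by atom and the changes can be named. C8-C9 forms as a new bond, and C3-O7 breaks. Along the three-carbon chain, C1-C3 rises to a double bond and C8-C1 drops to a single bond. So the chain changes its point of attachment: it hangs on O7 through C3 on the left and on C9 through C8 on the right.

The drawing stops at the two ends. For the path between them we turn to the calculation, and we fix its terms at once. Unless something else is named, barriers are counted from the minimum at the reactant end of the path and given in electronic energy, in the gas phase, at B3LYP-D3(BJ)/def2-SVP, and the bond orders are of Wiberg's kind, in the IAO basis.

Where does the transition state lie on this path? The transition state is reached at 17% of the stretch of the path in which the bonds change. Look there at the atoms C3, O7, C8 and C9: at 17% of the stretch of the path in which the bonds change, the electronic energy at B3LYP-D3(BJ)/def2-SVP in the gas phase is 4.7 kcal/mol above the minimum at the reactant end of the path, with C8-C9 at 2.85 Å (bond order 0.12), C3-O7 at 1.73 Å (0.61). In the calculation, the climb comes out as a barrier of 4.7 kcal/mol above the minimum at the reactant end of the path, in electronic energy at B3LYP-D3(BJ)/def2-SVP in the gas phase. Beside it stands a barrier of 10.6 kcal/mol above the minimum at the reactant end of the path, in electronic energy at ωB97M-V/def2-TZVP//B3LYP-D3(BJ)/def2-SVP in the gas phase.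

How far have the two drawn bonds moved at the transition state? At the transition state the two forming and breaking bonds stand, on average, at 26% of their change in bond order; under 40% counts as early and over 60% as late, so it is early; the per cent of the stretch measures something else, the place on the way. Which of the two has come further at that same point? At the transition state, C8-C9 is less advanced than C3-O7. And over the path, do C3-O7 and C8-C9 change together or one after the other? Along the path C8-C9 lags behind C3-O7. The path runs in two stages through a single transition state, with no minimum between them.

Follow the same atoms onward, with C8 and C9 in view beside C3 and O7: at 99% of the stretch of the path in which the bonds change, the electronic energy at B3LYP-D3(BJ)/def2-SVP in the gas phase is 13.5 kcal/mol below the minimum at the reactant end of the path, with C8-C9 at 1.69 Å (bond order 0.77), C3-O7 at 2.93 Å (0.05). From the point at 99% of that stretch the energy has 4.9 kcal/mol yet to fall to the minimum at the product end of the path. For the step as a whole, the calculation finds a reaction energy of -18.4 kcal/mol between the minima at the two ends of the path, in electronic energy at B3LYP-D3(BJ)/def2-SVP in the gas phase.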